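Which bonds change in the step `C[C:2]#[N+:8][C-:5](c1ccc(C#N)cc1)[CH:7]=[CH2:9]>>C[C:2]1=[N:8][C:5](c2ccc(C#N)cc2)=[CH:7][CH2:9]1`, and how does that step stand within its class?

As drawn, from left to right, this step is a 1,5-electrocyclisation of a C-vinyl nitrile ylide.

C2-C9 has to be made: these two atoms are unbonded in the reactant and bonded in the product. No pair of atoms bonded in the reactant stands unbonded in the product, so no connection is gone outright. The remaining changes are changes of drawn multiplicity. C2-N8 is a triple bond in the reactant and a double bond in the product. C5-C7 rises to a double bond. C7-C9 drops to a single bond.

The reactant is an open chain with two formal charges, plus on N8 and minus on C5. C2 carries a methyl group, and C9 is a methylene end with two hydrogens. C5 carries a phenyl ring with a cyano group para to the point of attachment, and C7 carries one hydrogen.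

The product is a neutral five-membered ring holding one nitrogen. Its ring atoms run C2, N8, C5, C7, C9. C9 now stands as a ring methylene between C2 and C7. The methyl group and the cyanophenyl group are the ring's two substituents, on the carbons either side of N8.

Each reaction energy is taken between the reactant and the product, each at its lowest located minimum; the comparison is of electronic energies in the gas phase; both levels are run on one set of geometries, from B3LYP-D3(BJ)/def2-SVP. This step's reaction energy is -47.8 kcal/mol at M06-2X/def2-TZVP and -52.1 kcal/mol at ωB97M-V/def2-TZVP: the reaction energy shifts by -4.3 kcal/mol. Over 99 counted steps of this class, shifts run from -4.2 kcal/mol to -3.2 kcal/mol in eight cases of ten, with a median of -3.9 kcal/mol; this step, one of those counted, lies under that span. As to a further step of the class, take 3.9 kcal/mol off its reaction energy at M06-2X/def2-TZVP to estimate the one at ωB97M-V/def2-TZVP, allowing 0.7 kcal/mol, that span's farthest reach from its median; such a margin covers the move from one level to the other and says nothing of the error left at the second. Worked on this step, -47.8 kcal/mol less 3.9 kcal/mol makes -51.7 kcal/mol; at ωB97M-V/def2-TZVP the calculation gives -52.1 kcal/mol, 0.4 kcal/mol away, inside the margin; a step beyond the span's end nearer the median can still lie inside the margin, which is the span's longer side.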